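`O=c1o[cH:3][cH:6][cH:1][cH:9]1.C[C:4](C)=[CH:8]C=O>>C[C:4]1(C)[C@H:9]2C(=O)O[C@H:3]([CH:6]=[CH:1]2)[C@@H:8]1C=O`

`O=c1o[cH:3][cH:6][cH:1][cH:9]1.CC(=O)O[CH:8]=[C:4](C)C>>CC(=O)O[C@H:8]1[C@@H:3]2OC(=O)[C@@H:9]([CH:1]=[CH:6]2)[C:4]1(C)C`

The two reactions drawn here belong to one class: read from left to right, each is a Diels-Alder reaction of a 2-pyrone with an alkene.

One thing separates the formyl member from the acetoxy member: the group on C8. In the formyl member that group is a formyl group, attached through its carbon. In the acetoxy member it is an acetoxy group, attached through an oxygen. The pyrone is identical in both: a six-membered ring that holds one oxygen and a lactone carbonyl. Starting at the ring oxygen, the ring runs through C3, C6, C1 and C9 to the carbonyl carbon, and C3 and C9 are the two ends of its diene. The alkene partner is an unsaturated aldehyde in the formyl member and an enol acetate in the acetoxy member. In each, the double bond C4-C8 has two methyl groups on C4, and one hydrogen and the varied group on C8. Two bonds form in both members: C9-C4 and C3-C8. The drawing shows no bond breaking. C6-C3, C9-C1 and C4-C8 drop to single bonds, and C1-C6 rises to a double bond. The varied group therefore sits directly on a reacting atom, one that gains a bond. Each product is a bridged bicyclic lactone with C3 and C9 as bridgeheads. Three bridges of two atoms join them: the ring oxygen and the carbonyl carbon, C6 and C1, and C8 and C4.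

Each structure is the one optimised at B3LYP-D3(BJ)/def2-SVP, whatever the level of its energy; the two barriers have one kind of zero: the separated molecules; all barriers here are electronic energies in the gas phase; at 1.0 kcal/mol or less a gap counts as too close to call.

At B3LYP-D3(BJ)/def2-SVP one finds a barrier of 16.5 kcal/mol for the formyl member and of 17.3 kcal/mol for the acetoxy member: the two lie 0.8 kcal/mol apart, too close to call.

For the formyl member the barrier at B3LYP-D3(BJ)/def2-TZVP is 20.7 kcal/mol, for the acetoxy member it is 22.3 kcal/mol; the formyl member's is the lower by 1.6 kcal/mol.

Between B3LYP-D3(BJ)/def2-SVP and B3LYP-D3(BJ)/def2-TZVP the two barriers move by +4.2 kcal/mol (the formyl member) and +5.0 kcal/mol (the acetoxy member); the gap between the two, counted as the acetoxy member's barrier less the formyl member's, changes from +0.8 kcal/mol to +1.6 kcal/mol, by 0.8 kcal/mol.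

With 178 pairs of 125 reactions of this class counted, by size, the median move is 4.0 kcal/mol for a barrier and 0.4 kcal/mol for a gap, and eight gaps of ten move by 0.9 kcal/mol or less; among the 128 pairs with a called gap at B3LYP-D3(BJ)/def2-SVP the order is the same at B3LYP-D3(BJ)/def2-TZVP for 116, the other way round for 1 and too close to call for 11; this pair is among those counted.

When a further pair of the class is taken up, the gap at B3LYP-D3(BJ)/def2-SVP carries over to B3LYP-D3(BJ)/def2-TZVP as it is, within 0.9 kcal/mol in eight cases of ten; the barriers themselves move at least twice as far: 4.0 kcal/mol in the median against 0.4 kcal/mol; these numbers are on the change of level alone, not on how true either level is.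

Here the gap moves by 0.8 kcal/mol and so lies within the 0.9 kcal/mol that eight of ten keep; the order of the two is too close to call at B3LYP-D3(BJ)/def2-SVP and called at B3LYP-D3(BJ)/def2-TZVP, with the formyl member the lower.

How often such an estimate holds was counted on some computed cases of the class; for further cases it may hold less often.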